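`N/[CH:2]=[C:5](/N)[CH:3]=[CH2:8]`

The bonds to be made and broken all lie along the chain C2, C5, C3, C8 in this reaction: `N/[CH:2]=[C:5](/N)[CH:3]=[CH2:8]>>N[CH:2]1[CH2:8][CH:3]=[C:5]1N`. This step is classed by the bonds that change in it: a carbon-carbon bond forms, a carbon-carbon single bond becomes a double bond and two carbon-carbon double bonds become single bonds; the other members are steps that start from one molecule, taken from a public data set and computed anew, that share this pattern. In the steps of one class the same bonds change and the same ones share an atom; the members have at most 10 non-hydrogen atoms.

The reactant is an open chain of four carbons, C2, C5, C3 and C8, with two double bonds separated by the single bond C5-C3. C2 bears one amino group and one hydrogen, C5 bears the other amino group, C3 bears one hydrogen, and C8 is a methylene end. Across the double bond between C2 and C5 the two amino groups are drawn trans to each other. The two ends of the chain, C2 and C8, are the atoms that join: C2-C8 forms, and it is the one new bond of the step. Nothing in the chain comes apart. C5-C2 drops to a single bond, C3-C8 drops to a single bond, and C5-C3 rises to a double bond. At the saddle point the reacting atoms form a ring of four atoms. The product is a cyclobutene: a four-membered carbon ring, with C2 now a saturated ring carbon bearing its amino group and hydrogen beside the ring methylene C8, and the amino group of C5 on the ring's one double bond.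

The geometries come from B3LYP-D3(BJ)/def2-SVP; the barriers, electronic energies in the gas phase, count from the minimum at the reactant end of the path. From B3LYP-D3(BJ)/def2-SVP to ωB97M-V/def2-TZVP this step's barrier goes from 44.3 kcal/mol to 46.2 kcal/mol: by +1.9 kcal/mol. Eight of ten of the 388 steps of its class computed alike show a move between -0.1 kcal/mol and +2.5 kcal/mol, with a median of +1.2 kcal/mol: this step lies inside that span. A median move of +1.2 kcal/mol is less than the scatter around it: the allowance counts for more than the median; for a next step of this class computed alike, add the class's median to its barrier at B3LYP-D3(BJ)/def2-SVP and allow 1.3 kcal/mol either way for the barrier at ωB97M-V/def2-TZVP: it held in eight of ten or more of these steps. With nothing added this step's barriers at B3LYP-D3(BJ)/def2-SVP and at ωB97M-V/def2-TZVP lie 1.9 kcal/mol apart; adding the median gives 45.5 kcal/mol and leaves 0.7 kcal/mol: within the allowance. This step is itself among the 388 steps counted.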